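Two bonds are at stake in `c12[C@H]([N:6](Cc3ccccc3)C)CCC(c2cccc1)=O.[CH2:3](C=C)[Br:2]>>C=C[CH2:3][N@@+:6](C)(Cc1ccccc1)[C@@H]1CCC(=O)c2ccccc21.[Br-:2]`: N6-C3 forms and C3-Br2 breaks. N6 of the substrate carries a methyl group, a benzyl group and a ring carbon. C3 is the methylene carbon of the allyl bromide, bonded to Br2. In the product N6 bears four carbon substituents and a positive charge, and Br2 stands alone as bromide. The change drawn is a halide displacement at carbon by a tertiary amine.

How high is the barrier of this step? Once a figure is in hand, what kind of energy is it, and from which zero is it counted? The same saddle point can carry several figures, all of them correct.

The first figure needs a convention: counting starts at the isolated molecules, with gas-phase electronic energy, unless noted. A neural network potential named OrbMol v2 gave both geometries and energies. On that footing the calculation returns a barrier of 25.2 kcal/mol above the separated molecules, in electronic energy. The path was traced from one starting conformer.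

That is the bare electronic figure. What becomes of it as a free energy? The low modes are handled here after Grimme: each vibration's entropy lies between that of a harmonic oscillator and that of a free rotor, the softer the vibration the closer to the rotor, while zero-point energy and enthalpy stay harmonic. In free energy (1 atm, 298 K, low modes after Grimme), the barrier counted from the separate molecules is 16.0 kcal/mol above its value in electronic energy. The step then stands at a barrier of 41.2 kcal/mol above the separated molecules, in free energy.

There remains the question of the zero. Is the count made from the two molecules apart, or from the two lying in contact as a pair? From the complex of both partners the electronic barrier is 8.8 kcal/mol higher than from the isolated molecules. For the same saddle point the calculation reports a barrier of 34.0 kcal/mol above the two partners' complex, in electronic energy. Its partner figure is a barrier of 36.0 kcal/mol above the complex of both partners, in free energy. The potential imitates ωB97M-V in def2-TZVPD.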